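Two bonds have to be made and one broken in `C[C:4]#[C:6]C.COC(OC)[S:1][OH:9]>>COC(OC)[S@@:1](/[C:6](C)=[CH:4]/C)=[O:9]`: C4-H9 and C6-S1 form, and O9-H9 breaks. H9 starts on O9 and ends on C4. Sulfur S1 starts with two neighbours, its carbon and O9, and ends with three, now that C6 has joined it. C4-C6, a triple bond in `C[C:4]#[C:6]C`, stands as a double bond in `C/[CH:4]=[C:6](\C)[S@@:1](=[O:9])C(OC)OC`, and S1-O9 goes from a single to a double bond. C4 and C6 each carry one methyl group, so either end of the alkyne can take the sulfur; the labels here put it on C6. The dimethoxymethyl group on S1 is carried along unchanged. As drawn, from left to right, this step is a syn addition of a sulfenic acid to an alkyne over five centres, giving the vinyl sulfoxide.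

A barrier is always a barrier at some level, and I want to see the level beside the number before I plan around it. The saddle point and the minima on both sides were optimised at B3LYP-D3(BJ)/def2-SVP; the other two levels are single points on those geometries. How high is the saddle point here, and how far does that number differ from level to level? What separates the two ends of the step? Unless the sentence names something else, read every energy as electronic energy at B3LYP-D3(BJ)/def2-SVP in the gas phase and every barrier as measured from the separated molecules.

The calculation finds a barrier that comes to 10.2 kcal/mol in electronic energy above the separated molecules at B3LYP-D3(BJ)/def2-SVP in the gas phase. The first of the single points has a barrier that comes to 19.0 kcal/mol in electronic energy above the separated molecules at ωB97X-D/6-311+G(d,p)//B3LYP-D3(BJ)/def2-SVP in the gas phase. The second has a barrier that comes to 16.5 kcal/mol in electronic energy above the separated molecules at ωB97X-D/def2-TZVP//B3LYP-D3(BJ)/def2-SVP in the gas phase.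

Now the two ends of the step, alkyne and sulfenic acid on one side, vinyl sulfoxide on the other. The optimisation level itself gives a reaction energy that comes to -23.1 kcal/mol in electronic energy between the separate, relaxed molecules of the two sides at B3LYP-D3(BJ)/def2-SVP in the gas phase. The first single point gives a reaction energy that comes to -19.6 kcal/mol in electronic energy between the separate, relaxed molecules of the two sides at ωB97X-D/6-311+G(d,p)//B3LYP-D3(BJ)/def2-SVP in the gas phase. The second gives a reaction energy that comes to -27.0 kcal/mol in electronic energy between the separate, relaxed molecules of the two sides at ωB97X-D/def2-TZVP//B3LYP-D3(BJ)/def2-SVP in the gas phase.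

That leaves the barrier at each single point, set against the level that found the saddle point. Taking them in the same order, in electronic energy in the gas phase, the change from B3LYP-D3(BJ)/def2-SVP to ωB97X-D/6-311+G(d,p)//B3LYP-D3(BJ)/def2-SVP raises the barrier, counted from the separated molecules, by 8.8 kcal/mol. For the remaining level, in electronic energy in the gas phase, the change from B3LYP-D3(BJ)/def2-SVP to ωB97X-D/def2-TZVP//B3LYP-D3(BJ)/def2-SVP raises the barrier, counted from the separated molecules, by 6.3 kcal/mol.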